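`C[C@:3]1(c2ccoc2)[CH2:2][C:9](=O)[O:5]1`

The bonds at stake carry the labels C2-C9, C3-O5, C2-C3 and O5-C9 in the reaction `C[C@:3]1(c2ccoc2)[CH2:2][C:9](=O)[O:5]1>>C[C:3](c1ccoc1)=[CH2:2].O=[C:9]=[O:5]`. As drawn, from left to right, this step is a loss of carbon dioxide from a beta-lactone ([2+2] cycloreversion to an alkene). The reactant holds a four-membered ring whose atoms run in the sequence C3, C2, C9, O5, with O5 bonded back to C3. C9 is the carbonyl carbon of the lactone: it bears a doubly bonded oxygen outside the ring and a single bond to the ring oxygen O5. C2 is a methylene group between C3 and C9, with two hydrogens as its only substituents. C3 is a stereocentre and the fully substituted ring carbon: beyond C2 and O5, it bears a methyl group and a furan ring. That furan is joined through a ring carbon with no bond to the furan oxygen. Two bonds break, C2-C9 and C3-O5, and they stand opposite each other in the four-membered ring. No bond forms between atoms that are unbonded in the reactant. The other two ring bonds remain, and each gains order: C2-C3 rises to a double bond, and O5-C9 rises to a double bond. The methyl group and the furan ring have no bond on the list of changes. New in the organic product is the alkene: C3, no longer a stereocentre, keeps its methyl group and furan ring and is doubly bonded to C2, now a methylene end. C9 leaves as the carbon of carbon dioxide, with double bonds to O5 and to the carbonyl oxygen. The geometries come from B3LYP-D3(BJ)/def2-SVP; the barriers, electronic energies in the gas phase, count from the reactant at its lowest located minimum. -0.8 kcal/mol: by so much this step's barrier moves from B3LYP/def2-SVP, 29.3 kcal/mol, to B3LYP-D3(BJ)/def2-SVP, 28.5 kcal/mol. Of its class 167 steps are computed alike: for them that move has a median of -0.8 kcal/mol, and eight of ten lie between -1.3 kcal/mol and -0.5 kcal/mol: this step lies inside that span. Add the class's median to a barrier at B3LYP/def2-SVP: in eight of ten or more of these steps the sum lay within 0.5 kcal/mol of the barrier at B3LYP-D3(BJ)/def2-SVP; on a next step of the class allow for as much. For this step too the sum came within the allowance: 28.5 kcal/mol, 0.0 kcal/mol from its barrier at B3LYP-D3(BJ)/def2-SVP; with nothing added the two barriers lie 0.8 kcal/mol apart; this step is one of the 167 steps counted.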